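Bonds to track in `CO/[C:6](=[C:10](\C)[CH-:4][N+:2](C)=[CH2:7])[CH3:8]>>CO[C:6](/[C:10](C)=[CH:4]\[N:2](C)[CH3:7])=[CH2:8]`: H8-C7 forms and H8-C8 breaks. The step drawn here, read from left to right, is a [1,6] shift of hydrogen from a methyl group, cis to the dipole on the far carbon of the vinyl group, to the methylene end of a vinyl azomethine ylide, giving an N-methyl-1-aminodiene. The chain between the two carbons runs C8, C6, C10, C4, N2, C7, so H8 moves between the two ends of a six-atom chain. The rest of the drawing has to shift with it: C8-C6 rises to a double bond, C10-C4 rises to a double bond, C6-C10 drops to a single bond, and N2-C7 drops to a single bond. The left side carries a formal plus on N2 and a formal minus on C4, and the right side carries neither.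

What is open: how high is the saddle point? How far does that number move with the kind of energy, with the level, with the solvent? And where does the step end?

For the starting figure, unless the sentence names something else, read every energy as electronic energy at ωB97M-V/def2-TZVP on geometries from B3LYP-D3(BJ)/def2-SVP in the gas phase and every barrier as measured from the minimum at the reactant end of the path. The hydrogen transfer has a barrier of 4.8 kcal/mol at ωB97M-V/def2-TZVP//B3LYP-D3(BJ)/def2-SVP in the gas phase, in electronic energy, above the minimum at the reactant end of the path.

Now the kinds of energy, one at a time. Zero-point energy comes in and the step has a barrier of 3.2 kcal/mol at ωB97M-V/def2-TZVP//B3LYP-D3(BJ)/def2-SVP in the gas phase, in electronic energy with zero-point energy, above the minimum at the reactant end of the path. Enthalpy is next, and the step has a barrier of 2.5 kcal/mol at ωB97M-V/def2-TZVP//B3LYP-D3(BJ)/def2-SVP in the gas phase, in enthalpy, above the minimum at the reactant end of the path. For the harmonic free energy, the step has a barrier of 4.4 kcal/mol at ωB97M-V/def2-TZVP//B3LYP-D3(BJ)/def2-SVP in the gas phase, in free energy (harmonic, 1 atm), above the minimum at the reactant end of the path.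

Note to self on low modes after Grimme: each vibration's entropy is placed between that of a harmonic oscillator and that of a free rotor, closer to the rotor the softer the vibration, while zero-point energy and enthalpy stay harmonic. Treated this way, the step has a barrier of 4.0 kcal/mol at ωB97M-V/def2-TZVP//B3LYP-D3(BJ)/def2-SVP in the gas phase, in free energy (low modes after Grimme, 1 atm), above the minimum at the reactant end of the path.

Then the standard state. The harmonic treatment there has a barrier of 4.4 kcal/mol at ωB97M-V/def2-TZVP//B3LYP-D3(BJ)/def2-SVP in the gas phase, in free energy (harmonic, 1 M), above the minimum at the reactant end of the path.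

On to the level of theory. One set of structures, the saddle point and the minima on both sides as optimised at B3LYP-D3(BJ)/def2-SVP, gives a barrier in electronic energy above the minimum at the reactant end of the path in the gas phase of 2.0 kcal/mol at B3LYP-D3(BJ)/def2-SVP, 2.7 kcal/mol at M06-2X/6-31G(d), 4.7 kcal/mol at M06-2X/def2-TZVP and 4.8 kcal/mol at ωB97M-V/def2-TZVP. Against the geometry's own level, going from B3LYP-D3(BJ)/def2-SVP to M06-2X/def2-TZVP//B3LYP-D3(BJ)/def2-SVP, in electronic energy in the gas phase, raises the barrier, counted from the minimum at the reactant end of the path, by 2.7 kcal/mol.

Solvent comes last. The barrier, counted from the minimum at the reactant end of the path, moves by 0.4 kcal/mol on the way from the gas phase into the SMD (solvation model based on density) continuum model of acetonitrile, at B3LYP-D3(BJ)/def2-SVP, in electronic energy: the two values count as about the same. The barrier, counted from the minimum at the reactant end of the path, moves by 0.1 kcal/mol on the way from the gas phase into the SMD (solvation model based on density) continuum model of toluene, at B3LYP-D3(BJ)/def2-SVP, in electronic energy: the two values count as about the same.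

Now the end of the path. The step has a -30.5 kcal/mol reaction energy at ωB97M-V/def2-TZVP//B3LYP-D3(BJ)/def2-SVP in the gas phase, in electronic energy, between the minima at the two ends of the path. The path also shows a -26.1 kcal/mol reaction energy at B3LYP-D3(BJ)/def2-SVP in the gas phase, in electronic energy, between the minima at the two ends of the path.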